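`CC(=O)[C:2]#[N+:7][N-:6]C.FC(F)(F)[C:1]#[CH:9]`

Two bonds have to be made, C2-C9 and N6-C1, and none has to be broken, going by this drawing: `CC(=O)[C:2]#[N+:7][N-:6]C.FC(F)(F)[C:1]#[CH:9]>>CC(=O)[c:2]1[n:7][n:6](C)[c:1](C(F)(F)F)[cH:9]1`. As drawn, from left to right, this step is a 1,3-dipolar cycloaddition of a nitrile imine to an alkyne. The nitrile imine, `C[N-:6][N+:7]#[C:2]C(C)=O`, carries an acetyl group on C2. C2 is triple-bonded to N7, which bears a formal plus charge, and N7 is singly bonded to N6, which bears a formal minus charge and a methyl group. The alkyne, `[CH:9]#[C:1]C(F)(F)F`, is trifluoropropyne: C1 carries the trifluoromethyl group, C9 carries a hydrogen, and C9-C1 is drawn as a triple bond. The product, `CC(=O)[c:2]1[cH:9][c:1](C(F)(F)F)[n:6](C)[n:7]1`, is a neutral pyrazole with a five-membered ring, running C2, N7, N6, C1, C9 and back to C2. C2-C9 joins the acetyl-bearing carbon to the hydrogen-bearing end of the alkyne. N6-C1 joins the methyl-bearing nitrogen to the carbon with the trifluoromethyl group, which puts those two groups on neighbouring ring atoms. C2-N7 is drawn as a double bond in the ring, and so is C9-C1. The two formal charges of the nitrile imine are gone on the product side. All energies are electronic energies in the gas phase; each reaction energy is taken between the separate, relaxed molecules of the two sides; the geometries come from B3LYP-D3(BJ)/def2-SVP and stay the same at both levels. From B3LYP/def2-SVP to B3LYP-D3(BJ)/def2-SVP this step's reaction energy goes from -113.0 kcal/mol to -119.8 kcal/mol; that is a shift of -6.8 kcal/mol. Among the 384 steps counted for this class, the shift has its median at -7.7 kcal/mol; -9.7 kcal/mol to -5.3 kcal/mol holds eight of ten; this step is among those counted and lies inside that span. For a further step in this class, take 7.7 kcal/mol off its reaction energy at B3LYP/def2-SVP to estimate the one at B3LYP-D3(BJ)/def2-SVP, usually to within 2.4 kcal/mol, that span's farthest reach from its median; the margin tells how well the one level can stand in for the other in this class, not how accurate either is. Applied to this step, the rule turns -113.0 kcal/mol into -120.7 kcal/mol (less 7.7 kcal/mol), against -119.8 kcal/mol at B3LYP-D3(BJ)/def2-SVP, a gap of 0.9 kcal/mol, inside the margin.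

How often such an estimate holds was counted on some computed cases of the class; for further cases it may hold less often.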